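Which bonds change when this ring gives up carbon dioxide, and what can I say about the barrier of the step?

Let us start from the reaction as drawn, with an eye on the groups at the reacting atoms: `COC(=O)C[C:5]1=[CH:1][C@H:9](C)[O:2][C:4](=O)[CH2:7]1>>COC(=O)C[C:5](/[CH:1]=[CH:9]\C)=[CH2:7].O=[C:4]=[O:2]`.

As drawn, from left to right, this step is a retro-hetero-Diels-Alder loss of carbon dioxide from a 3,6-dihydro-2-pyranone to a diene.

Take the reactant slowly, one atom at a time. Its ring has six atoms as drawn, five carbons and one oxygen. C5 is a ring alkene carbon and bears the side chain, a methylene carrying a methyl ester group. C1, its partner in the ring double bond, bears one hydrogen. C9 is the stereocentre of the ring: it bears a methyl group and one hydrogen, and it is joined to C1 and to the ring oxygen O2. O2 links C9 to C4. C4 is the carbonyl carbon of the ring ester and bears a doubly bonded oxygen of its own. C7 is a ring methylene standing between C4 and C5.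

Now the changes, bond by bond. Two bonds break, C7-C4 and C9-O2. C7-C5 rises to a double bond. C1-C9 rises to a double bond. C5-C1 drops to a single bond. O2-C4 rises to a double bond.

The organic product is an open chain. C7 is now a terminal methylene on C5, and C9 bears its methyl group and one hydrogen, drawn cis to C5 across its alkene. The ester side chain on C5 stays as drawn. The second product is carbon dioxide, in which C4 bears O2 and its former carbonyl oxygen.

The geometries come from B3LYP-D3(BJ)/def2-SVP; the barriers, electronic energies in the gas phase, count from the reactant at its lowest located minimum.

This step's barrier is 49.4 kcal/mol at M06-2X/def2-TZVP and 48.1 kcal/mol at ωB97M-V/def2-TZVP: it moves by -1.3 kcal/mol.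

The class's own record, 476 steps computed alike: a median move of -1.4 kcal/mol, eight of ten from -1.8 kcal/mol to -0.9 kcal/mol: this step lies inside that span.

A next step of this class computed alike: its barrier at M06-2X/def2-TZVP plus the class's median, give or take 0.5 kcal/mol, is what to expect at ωB97M-V/def2-TZVP: it held in eight of ten or more of these steps.

For this step the sum is 48.0 kcal/mol and the barrier at ωB97M-V/def2-TZVP 48.1 kcal/mol: 0.1 kcal/mol apart, within the allowance.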